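A: The drawing is `c1cc(/C=C/[CH:6]=[CH:1]/[C:8](c2c(C)sc(C)c2)=O)ccc1OC.C(O)C[S-:5]>>[C:8](=[CH:1]/[C@H:6](/C=C/c1ccc(cc1)OC)[S:5]CCO)(/c1cc(sc1C)C)[O-]`. At first sight the forecaster thought that in the gas phase an anionic sulfur would meet a neutral acceptor with little intrinsic resistance.

B: What did it have to go on?

A: The forecaster saw the structures, the changing bonds, the method and the questions, and no number.

B: What is the step called?

A: The reaction is a conjugate addition of a thiolate to an unsaturated carbonyl compound.

B: That covers the attacking sulfur. What would push the barrier up?

A: The forecaster reasoned that attack at C6 would remove conjugation running from the methoxyphenyl ring through the diene to the carbonyl. It argued that the methoxy group would push density into this chain and lower the electrophilicity of C6. It thought that the dimethylthienyl ring would donate into the carbonyl and make it a weaker acceptor.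

B: Where did that leave the barrier?

A: The forecaster judged that these features should raise it somewhat above the value for a simple enone.

B: Now the new bond at the transition state. How long?

A: The forecaster assumed that such additions would have long forming bonds at the saddle point. It reasoned that a large atom such as sulfur would keep that bond long. It expected C6-S5 at the saddle point to stand beyond its length in the product.

B: What does the calculation say?

A: Behind structures and energies stands a neural network potential named OrbMol v2. The potential imitates ωB97M-V with def2-TZVPD. A small network trained on like steps at the potential's target DFT level corrected geometries and energies alike. Counting starts at the complex of both partners, with gas-phase electronic energy.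

B: How large is the barrier?

A: The calculation arrives at a barrier of 9.5 kcal/mol. The blind forecast of 8.0 kcal/mol for the barrier lies 1.5 kcal/mol under the calculated value. The barrier counts from one arrangement and conformer of the partners, and a lower one is not ruled out.

B: And the reaction energy?

A: Next comes an energy change of 6.3 kcal/mol from the first minimum to the last.

B: How do the bonds look at the saddle point?

A: Wiberg bond orders and charges were taken from GFN2-xTB. As drawn, C6-S5 is a new bond, C6-C1 becomes a single bond, C1-C8 becomes a double bond and the carbonyl bond from C8 to oxygen becomes a single bond. The transition state has C6-S5 with a bond order of 0.50 in the transition state, C6-C1 with a bond order of 1.32 and C1-C8 with a bond order of 1.31.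

B: Where does the charge sit?

A: The hydroxyethanethiolate has given up electron density at the saddle point, and the substrate has taken up electron density at the transition state.

B: And the length of the new bond?

A: Next to a C6-S5 distance of 1.90 Å at the path's end stands a C6-S5 distance of 2.17 Å at the saddle point. The forecast of 2.45 Å for C6-S5 is 0.28 Å longer than the calculated value. The drawing leaves out a hydrogen bond from a hydroxyl hydrogen of the hydroxyethanethiolate to S5, present at the start and at the saddle point. The saddle point lies below the separated partners.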